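The left side of `C[C:5](=[O:3])[SiH:9](C)C>>C[C:5][O:3][SiH:9](C)C` has a carbonyl carbon, C5, with three things on it: a methyl group, O3 through a double bond, and silicon, Si9, through a single bond. Si9 carries two methyl groups and one hydrogen, and O3 carries nothing beyond C5. The step drawn here, read from left to right, is a 1,2-shift of silicon from carbon to oxygen in an acylsilane. The reactant is an acetyl group joined to a dimethylsilyl group. At silicon, Si9-C5 breaks and Si9-O3 forms. C5-O3 drops to a single bond. The product `C[C:5][O:3][SiH:9](C)C` is a carbene: C5 now bears only the methyl group and O3, O3 links C5 to Si9 through two single bonds, and Si9 bears O3 in place of C5. Geometries from B3LYP-D3(BJ)/def2-SVP; on them electronic energies in the gas phase, barriers from the reactant at its lowest located minimum. At M06-2X/def2-TZVP this step's barrier is 29.3 kcal/mol, at ωB97M-V/def2-TZVP 28.9 kcal/mol: a move by -0.4 kcal/mol. For that change the class's median is -0.2 kcal/mol over 87 steps computed alike; eight of ten lie between -0.4 kcal/mol and 0.0 kcal/mol; this step lies at the lower edge of that span. In the median the class hardly moves, by -0.2 kcal/mol: what matters is the allowance; for a next step of this class computed alike, add the class's median to its barrier at M06-2X/def2-TZVP and allow 0.2 kcal/mol either way for the barrier at ωB97M-V/def2-TZVP: the sum lay that near in eight of ten or more of the steps counted. With nothing added this step's barriers at M06-2X/def2-TZVP and at ωB97M-V/def2-TZVP lie 0.4 kcal/mol apart; the sum with the median, 29.1 kcal/mol, is 0.2 kcal/mol off, within the allowance. The 87 steps counted do not include this step.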